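How do I get from the structures of this step to its barrier, and what margin do I keep for a further step of its class?

Read the groups off the drawing: `CC(O)[CH:1](C)[NH:7][CH2:2][CH3:5]>>[CH4:5].C[C@@H](O)[C-:1](C)[NH+:7]=[CH2:2]`. The reactant is a single amino alcohol. C1 bears a methyl group, the hydrogen H1 and the amine nitrogen N7, and next to it stands a carbon with a hydroxyl group and a further methyl group. N7 carries one hydrogen and an ethyl group, whose methylene carbon is C2 and whose methyl carbon is C5.

The steps classed with this one are steps that start from one molecule, taken from two public data sets and computed anew; they share one pattern of bonds with it: a carbon-hydrogen bond forms, a carbon-carbon bond breaks, a carbon-hydrogen bond breaks and a carbon-nitrogen single bond becomes a double bond. Membership goes by the changing bonds and by which of them share an atom, not by what else the molecule bears; the largest member has 9 non-hydrogen atoms.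

Now the bonds of this case. Two bonds break, C1-H1 and C2-C5. One bond forms, C5-H1, which joins the hydrogen from C1 to the methyl carbon from C2. C2-N7 rises to a double bond. At the saddle point the reacting atoms C1, N7, C2, C5 and H1 form a ring of five atoms.

Two molecules come out. One is methane, with C5 as its carbon and H1 as its new hydrogen. In the other, C2 is a methylene end, N7 bears a formal positive charge, and C1, now without H1, bears a formal negative charge.

Measured from the minimum at the reactant end of the path, the two barriers share one level, B3LYP-D3(BJ)/def2-SVP, which also gave geometries and harmonic frequencies; the gas counts as ideal, 1 atm, 298.15 K; in this class one molecule passes through the saddle point. To the electronic barrier are added the changes in zero-point energy and thermal enthalpy and the entropy term, which is minus the temperature times the change in entropy. In electronic energy the barrier is 77.7 kcal/mol, in free energy 71.7 kcal/mol: this step's correction comes to -6.0 kcal/mol. A lone molecule gives up neither its translation nor much of its rotation on the way up, so the entropy term stays small: -0.5 kcal/mol. Among 38 steps of this class the correction runs from -7.3 kcal/mol to -3.7 kcal/mol in four cases of five, with -5.9 kcal/mol as its median; the step told here lies inside that range. To estimate a further step of this class, take 5.9 kcal/mol off its electronic barrier and expect to be within 2.2 kcal/mol, as for at least four in five counted steps. What the median correction gives here, 71.8 kcal/mol, misses the computed 71.7 kcal/mol by 0.1 kcal/mol: inside the margin.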